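Notes to self: one saddle point, several barriers.

In `C1C[C:8](=[CH2:7])[C:5]1=[CH2:4]` the methylene carbons C4 and C7 sit on C5 and C8, neighbouring carbons of a four-membered ring. In `C1COC([CH:6]=[O:3])O1` the aldehyde carbon C6 carries O3 and, next to it, a five-membered ring with two oxygens. The whole step as drawn: `C1C[C:8](=[CH2:7])[C:5]1=[CH2:4].C1COC([CH:6]=[O:3])O1>>C1COC([C@@H:6]2[CH2:4][C:5]3=[C:8](CC3)[CH2:7][O:3]2)O1`. Two bonds form: C4-C6 and C7-O3. C5-C8 rises to a double bond, C4-C5 drops to a single bond, C8-C7 drops to a single bond and C6-O3 drops to a single bond. The product has a six-membered ring made of C4, C5, C8, C7, O3 and C6.

The step drawn here, read from left to right, is a hetero-Diels-Alder reaction of a diene with a heterodienophile.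

What should this step cost? The forecaster reasoned that the four-membered ring would hold the diene ready at no conformational price. The forecaster judged an aldehyde with no strong activating group a sluggish partner, so the barrier should stand clearly over that of an all-carbon cycloaddition with an activated partner. The forecaster expected the trade of two pi bonds for two sigma bonds to drive the step. It reasoned that moving the remaining double bond into the four-membered ring would erode part of that gain, and it expected the lost diene conjugation to cost something too. The net step should still run downhill.

Now the main question: how high is this barrier, and in which kind of energy?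

Unless the sentence names something else, read every energy as electronic energy at ωB97M-V/def2-TZVP on geometries from B3LYP-D3(BJ)/def2-SVP in the gas phase and every barrier as measured from the separated molecules. The transition state computed for this step is the exo one.

The calculation arrives at a barrier that comes to 19.3 kcal/mol in electronic energy above the separated molecules at ωB97M-V/def2-TZVP//B3LYP-D3(BJ)/def2-SVP in the gas phase.

The blind forecast of 27.0 kcal/mol for the barrier in electronic energy above the separated molecules at ωB97M-V/def2-TZVP//B3LYP-D3(BJ)/def2-SVP in the gas phase lies 7.7 kcal/mol over the calculated value.

Next, the kinds of energy. Zero-point energy is the vibrational energy that a molecule keeps even in its lowest vibrational state. With that term counted, the step has a barrier that comes to 21.7 kcal/mol in electronic energy with zero-point energy above the separated molecules at ωB97M-V/def2-TZVP//B3LYP-D3(BJ)/def2-SVP in the gas phase. Enthalpy comes next, with a barrier that comes to 20.7 kcal/mol in enthalpy above the separated molecules at ωB97M-V/def2-TZVP//B3LYP-D3(BJ)/def2-SVP in the gas phase. The low-mode treatment of free energy gives a barrier that comes to 35.4 kcal/mol in free energy (low modes after Grimme, 1 atm) above the separated molecules at ωB97M-V/def2-TZVP//B3LYP-D3(BJ)/def2-SVP in the gas phase. The other standard state gives a barrier that comes to 33.5 kcal/mol in free energy (low modes after Grimme, 1 M) above the separated molecules at ωB97M-V/def2-TZVP//B3LYP-D3(BJ)/def2-SVP in the gas phase.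

Now keep the structures and swap the method. In one line, on the geometries optimised at B3LYP-D3(BJ)/def2-SVP, the saddle point's and those of the minima on both sides, the barrier in electronic energy above the separated molecules in the gas phase comes to 13.0 kcal/mol at B3LYP-D3(BJ)/def2-SVP, 20.7 kcal/mol at B3LYP/6-31G(d), 12.6 kcal/mol at B3LYP-D3(BJ)/6-31G(d), 10.7 kcal/mol at PBE0-D3(BJ)/def2-SVP and 19.3 kcal/mol at ωB97M-V/def2-TZVP.

Solvent goes last in these notes.

At B3LYP-D3(BJ)/def2-SVP, in electronic energy, the SMD (solvation model based on density) continuum model of acetonitrile in place of the gas phase raises the barrier, counted from the separated molecules, by 1.8 kcal/mol. At B3LYP-D3(BJ)/def2-SVP, in electronic energy, the SMD (solvation model based on density) continuum model of toluene in place of the gas phase moves the barrier, counted from the separated molecules, by 0.9 kcal/mol: the two values count as about the same.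

Where the step leads is the last thing to note. The path has a reaction energy of -23.4 kcal/mol in electronic energy between the minima at the two ends of the path at ωB97M-V/def2-TZVP//B3LYP-D3(BJ)/def2-SVP in the gas phase. The free molecules have a reaction energy of -28.6 kcal/mol in electronic energy between the separate, relaxed molecules of the two sides at ωB97M-V/def2-TZVP//B3LYP-D3(BJ)/def2-SVP in the gas phase. On the energy of the whole step, the blind forecast of -18.0 kcal/mol for the reaction energy in electronic energy between the separate, relaxed molecules of the two sides at ωB97M-V/def2-TZVP//B3LYP-D3(BJ)/def2-SVP in the gas phase lies 10.6 kcal/mol over the calculated value.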